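How high is the barrier of the step `[CH:2]#[N+:1][CH2-:5].C[C:4](C)=[CH:6]OC(F)(F)F>>C[C:4]1(C)[CH2:5][N:1]=[CH:2][C@H:6]1OC(F)(F)F` at each level available for its saddle point, and how far does the number shift from one level to the next?

Two bonds have to be made: C2-C6, which joins the methine carbon of `[CH:2]#[N+:1][CH2-:5]` to the alkene carbon that carries the trifluoromethoxy group, and C5-C4, which joins the methylene end of the same molecule to the alkene carbon that carries the two methyl groups. No bond breaks, C6-C4 drops to a single bond, and N1-C2 drops from a triple to a double bond. The two new bonds close a five-membered ring of C4, C5, N1, C2 and C6. As drawn, from left to right, this step is a 1,3-dipolar cycloaddition of a nitrile ylide to an alkene.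

Two things are open. What barrier does the level of the structures themselves give, and what do the other levels give on those structures? The saddle point and the minima on both sides were optimised at B3LYP-D3(BJ)/def2-SVP in the gas phase; each further level is a single point on those structures. Unless something else is named, barriers are counted from the separated molecules and given in electronic energy, in the gas phase, at B3LYP-D3(BJ)/def2-SVP.

At the level of the optimisation, the calculation finds a barrier of 9.4 kcal/mol in electronic energy above the separated molecules at B3LYP-D3(BJ)/def2-SVP in the gas phase. The step as a whole has a reaction energy that comes to -66.6 kcal/mol in electronic energy between the separate, relaxed molecules of the two sides at B3LYP-D3(BJ)/def2-SVP in the gas phase.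

What comes out when the basis set stays and the dispersion term is left out of the energy? This level yields a barrier of 17.0 kcal/mol in electronic energy above the separated molecules at B3LYP/def2-SVP//B3LYP-D3(BJ)/def2-SVP in the gas phase. For the whole step it has a reaction energy that comes to -59.0 kcal/mol in electronic energy between the separate, relaxed molecules of the two sides at B3LYP/def2-SVP//B3LYP-D3(BJ)/def2-SVP in the gas phase. At B3LYP-D3(BJ)/def2-SVP, in electronic energy, the D3(BJ) dispersion term lowers the barrier, counted from the separated molecules, by 7.6 kcal/mol.

And when the dispersion term stays and the basis set alone changes? The saddle point then stands at a barrier of 7.8 kcal/mol in electronic energy above the separated molecules at B3LYP-D3(BJ)/6-31G(d)//B3LYP-D3(BJ)/def2-SVP in the gas phase. The two sides of the reaction are separated by a reaction energy that comes to -70.1 kcal/mol in electronic energy between the separate, relaxed molecules of the two sides at B3LYP-D3(BJ)/6-31G(d)//B3LYP-D3(BJ)/def2-SVP in the gas phase. Going from B3LYP-D3(BJ)/def2-SVP to B3LYP-D3(BJ)/6-31G(d)//B3LYP-D3(BJ)/def2-SVP, in electronic energy in the gas phase, lowers the barrier, counted from the separated molecules, by 1.6 kcal/mol.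

Two levels remain, and each changes functional and basis set at once. What do they give? The first of them has a barrier of 9.9 kcal/mol in electronic energy above the separated molecules at M06-2X/6-311+G(d,p)//B3LYP-D3(BJ)/def2-SVP in the gas phase. Its figure for the whole step is a reaction energy that comes to -72.8 kcal/mol in electronic energy between the separate, relaxed molecules of the two sides at M06-2X/6-311+G(d,p)//B3LYP-D3(BJ)/def2-SVP in the gas phase. Going from B3LYP-D3(BJ)/def2-SVP to M06-2X/6-311+G(d,p)//B3LYP-D3(BJ)/def2-SVP, in electronic energy in the gas phase, moves the barrier, counted from the separated molecules, by 0.5 kcal/mol: the two values count as about the same. The second of them has a barrier of 11.7 kcal/mol in electronic energy above the separated molecules at ωB97X-D/6-311+G(d,p)//B3LYP-D3(BJ)/def2-SVP in the gas phase. For the whole step it yields a reaction energy that comes to -73.9 kcal/mol in electronic energy between the separate, relaxed molecules of the two sides at ωB97X-D/6-311+G(d,p)//B3LYP-D3(BJ)/def2-SVP in the gas phase. Going from B3LYP-D3(BJ)/def2-SVP to ωB97X-D/6-311+G(d,p)//B3LYP-D3(BJ)/def2-SVP, in electronic energy in the gas phase, raises the barrier, counted from the separated molecules, by 2.3 kcal/mol.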